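Which bonds have to break in `CO[C:8]1=[C:3]([N+](=O)[O-])[CH2:2][N:6]=[N:1][CH2:4]1>>CO[C:8]([C:3]([N+](=O)[O-])=[CH2:2])=[CH2:4].[N:6]#[N:1]`? C2-N6 and C4-N1, the two bonds that tie the nitrogen pair into the ring. That ring has six atoms as drawn: C8, C3, C2, N6, N1 and C4, with the methoxy group on C8 and the nitro group on C3. No new bond forms between atoms that start apart, yet four bonds have to change their order. C2-C3 rises to a double bond, C8-C4 rises to a double bond, N1-N6 rises to a triple bond, and C3-C8 drops to a single bond.

The step drawn here, read from left to right, is a retro-Diels-Alder loss of dinitrogen from a 3,6-dihydropyridazine to a diene.

What has to be known? How high is the barrier, how far does its number differ from level to level, and what does the reaction energy come to at each level? The saddle point and the minima on both sides were optimised at B3LYP-D3(BJ)/def2-SVP, and each other level named here is a single point on those structures.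

For all that comes, the level is B3LYP-D3(BJ)/def2-SVP in the gas phase and the energies are given in electronic energy, unless something else is named; a barrier is counted from the reactant at its lowest located minimum. The calculation places this step at a 9.4 kcal/mol barrier in electronic energy above the reactant at its lowest located minimum at B3LYP-D3(BJ)/def2-SVP in the gas phase.

Is that number tied to its level? A sceptic asks next what a single point with the same basis set gives. The answer is a 9.6 kcal/mol barrier in electronic energy above the reactant at its lowest located minimum at B3LYP/def2-SVP//B3LYP-D3(BJ)/def2-SVP in the gas phase. And with another basis set? Here the structures carry a 9.4 kcal/mol barrier in electronic energy above the reactant at its lowest located minimum at B3LYP/6-31G(d)//B3LYP-D3(BJ)/def2-SVP in the gas phase. What remains is another functional on another basis set, and there the step has a 12.5 kcal/mol barrier in electronic energy above the reactant at its lowest located minimum at ωB97M-V/def2-TZVP//B3LYP-D3(BJ)/def2-SVP in the gas phase.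

Now the reaction energies, taken in the same sequence. The optimised structures yield a reaction energy in electronic energy between the separate, relaxed molecules of the two sides at B3LYP-D3(BJ)/def2-SVP in the gas phase that comes to -33.2 kcal/mol. Next comes a reaction energy in electronic energy between the separate, relaxed molecules of the two sides at B3LYP/def2-SVP//B3LYP-D3(BJ)/def2-SVP in the gas phase that comes to -37.0 kcal/mol. Then there is a reaction energy in electronic energy between the separate, relaxed molecules of the two sides at B3LYP/6-31G(d)//B3LYP-D3(BJ)/def2-SVP in the gas phase that comes to -34.6 kcal/mol. The series closes with a reaction energy in electronic energy between the separate, relaxed molecules of the two sides at ωB97M-V/def2-TZVP//B3LYP-D3(BJ)/def2-SVP in the gas phase that comes to -39.1 kcal/mol.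

How large is each gap between barriers? The sequence stays as it was. In electronic energy in the gas phase, the change from B3LYP-D3(BJ)/def2-SVP to B3LYP/def2-SVP//B3LYP-D3(BJ)/def2-SVP moves the barrier, counted from the reactant at its lowest located minimum, by 0.3 kcal/mol, which counts as about the same. The single point with the other basis set is the next to check. In electronic energy in the gas phase, the change from B3LYP-D3(BJ)/def2-SVP to B3LYP/6-31G(d)//B3LYP-D3(BJ)/def2-SVP moves the barrier, counted from the reactant at its lowest located minimum, by 0.0 kcal/mol, which counts as about the same (this shift includes the effect of dropping the dispersion correction). One single point remains to be asked about. In electronic energy in the gas phase, the change from B3LYP-D3(BJ)/def2-SVP to ωB97M-V/def2-TZVP//B3LYP-D3(BJ)/def2-SVP raises the barrier, counted from the reactant at its lowest located minimum, by 3.1 kcal/mol.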